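The forecaster thought the nitrogen-rich ring would be electron poor. I write the step down as drawn: `[cH:1]1[cH:5][n:10][n:9][cH:11][n:8]1.CO/[CH:4]=[CH:3]/C=O>>CO[C@H:4]1[C@@H:11]2[N:9]=[N:10][C@@H:5]([CH:1]=[N:8]2)[C@@H:3]1C=O`. As drawn, from left to right, this step is a Diels-Alder reaction of an azine with an alkene or allene. Partner A is `[cH:1]1[cH:5][n:10][n:9][cH:11][n:8]1`, which bears C1, C5, N8, N9, N10 and C11, and partner B is `CO/[CH:4]=[CH:3]/C=O`, which bears C3 and C4.

I read the drawing atom by atom. Partner A is a six-membered ring with three nitrogens. N9 and N10 are neighbours. C11 sits between N9 and N8. C1 sits between C5 and N8. In partner B the methoxy group stands on C4 and the aldehyde group on C3. Two bonds form: C5-C3 and C11-C4. They bridge the ring across C5 and C11. N10-N9 rises to a double bond, and so does C1-N8. C5-N10, N9-C11, C1-C5 and C11-N8 drop to single bonds. C3-C4 drops to a single bond as well. That settles what must change. How it changes is the open question.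

Back to the forecaster's reasoning. The forecaster reasoned that the methoxy group would push electron density onto C3. The aldehyde group should pull the other way. That should make the alkene a weaker donor and raise the barrier somewhat. The forecaster argued that the ring would have to give up its stabilisation. It concluded that both costs should show in the barrier above the encounter complex.

Then the lengths. The forecaster expected the nucleophilic C3 to reach toward C5 first. Positive charge at C4 should find help from the methoxy oxygen. The forecaster expected C11 to take its bond later. That should leave C5-C3 shorter than C11-C4 at the saddle point. The forecaster judged that bond formation would be only partly advanced there. It concluded that the transition state should be central.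

Now I open the calculation. Along the path the bonds change in one stage. I go to the saddle point and measure. The optimised structure has a C5-C3 distance of 2.01 Å at the transition state. The forecast of 2.12 Å for C5-C3 proved 0.11 Å too long, which counts as a hit. I turn to the other new bond, where the same structure has a C11-C4 distance of 2.13 Å. The forecast of 2.60 Å for C11-C4 proved 0.47 Å too long. The product end has a C5-C3 distance of 1.57 Å at the product end of the path and a C11-C4 distance of 1.58 Å.

I want bond orders now. Bond orders are Wiberg bond orders in the IAO basis and charges are IAO charges, at B3LYP-D3(BJ)/def2-SVP. The two new bonds stand at a bond order of 0.49 for C5-C3 at the transition state and a bond order of 0.39 for C11-C4. C5-C3 has made 52% of its change in bond order, and C11-C4 has made 43% of its change in bond order. The two forming bonds have made 48% of their change in bond order on average. The pair has a synchronicity of 0.90 at the transition state. The blind forecast that the transition state would be central holds: the transition state is central.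

I look inside the ring next. It carries a bond order of 1.66 for N10-N9 at the transition state and a bond order of 1.64 for C1-N8. On the alkene side I find a bond order of 1.27 for C3-C4.

Which orbital pair lies nearer? The gap from the HOMO of partner A to the LUMO of partner B at B3LYP-D3(BJ)/def2-SVP, 5.4 eV, is larger than the gap from the HOMO of partner B to the LUMO of partner A at B3LYP-D3(BJ)/def2-SVP, 4.4 eV. I follow the charge. Partner B has given up 0.12 e of charge at the transition state, and partner A has taken up 0.12 e of charge at the transition state.

Energies are what I still lack. Energies are given in electronic energy at ωB97M-V/def2-TZVP//B3LYP-D3(BJ)/def2-SVP in the gas phase and a barrier is counted from the complex of the two partners, unless something else is named. I start with the price of reshaping the two molecules. The electronic distortion energy of partner B at B3LYP-D3(BJ)/def2-SVP in the gas phase, 18.6 kcal/mol, is smaller than that of partner A, 29.1 kcal/mol. Against that price stands an electronic interaction energy of -22.9 kcal/mol between the two distorted partners at the transition state at B3LYP-D3(BJ)/def2-SVP in the gas phase. I note the two ends of the path, which give a reaction energy of 1.9 kcal/mol at ωB97M-V/def2-TZVP//B3LYP-D3(BJ)/def2-SVP in the gas phase, in electronic energy, between the minima at the two ends of the path. Now the climb itself. Level after level on the same structures (the saddle point and the minima on both sides, from B3LYP-D3(BJ)/def2-SVP), the barrier in electronic energy above the complex of the two partners in the gas phase reads 33.0 kcal/mol at B3LYP-D3(BJ)/def2-SVP, 28.0 kcal/mol at PBE0-D3(BJ)/def2-SVP, 29.8 kcal/mol at PBE0-D3(BJ)/def2-TZVP, 35.6 kcal/mol at ωB97X-D/6-311+G(d,p) and 34.7 kcal/mol at ωB97M-V/def2-TZVP. The blind forecast of 24.0 kcal/mol for the barrier in electronic energy above the complex of the two partners at ωB97M-V/def2-TZVP//B3LYP-D3(BJ)/def2-SVP in the gas phase proved 10.7 kcal/mol too low.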